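Three bonds have to be made or broken in `Fc1c(F)c(F)c([C:7]2=[CH:1][CH2:9][CH:8]=[CH:2][CH2:11]2)c(F)c1F>>Fc1c(F)c(F)c(-[c:7]2[cH:1][cH:9][cH:8][cH:2][cH:11]2)c(F)c1F.[H][H]`: H9-H11 forms, while H9-C9 and C11-H11 break. The step drawn here, read from left to right, is a loss of dihydrogen from a cyclohexa-1,4-diene to an arene. The reactant, `Fc1c(F)c(F)c([C:7]2=[CH:1][CH2:9][CH:8]=[CH:2][CH2:11]2)c(F)c1F`, is a six-membered carbon ring that carries a pentafluorophenyl ring on C7 through a single carbon-carbon bond. Within the six-membered ring, C1-C7 and C2-C8 are drawn as double bonds. C9 and C11 are the two saturated ring carbons, each joined to two ring neighbours and two hydrogens: C9 lies between C1 and C8, and C11 lies between C7 and C2. These two carbons stand opposite each other across the ring. One of the two hydrogens on C9 is H9, and one of the two on C11 is H11; the second hydrogen on each of these carbons bears no label. C11 is a ring neighbour of C7, the carbon that bears the fluorinated ring, and the neighbours of C9, namely C1 and C8, each carry one hydrogen. The two products are `Fc1c(F)c(F)c(-[c:7]2[cH:1][cH:9][cH:8][cH:2][cH:11]2)c(F)c1F`, in which a phenyl ring is joined to the pentafluorophenyl ring through C7, and dihydrogen, `[H][H]`, the molecule made up of H9 and H11. In the phenyl ring, C9 and C11 each bear one hydrogen, and all six ring carbons belong to the arene. C9-C1, C9-C8, C7-C11 and C11-C2, drawn single in the reactant, gain double-bond character; C1-C7 and C2-C8, drawn double in the reactant, are ring bonds of the arene in the product. All energies are electronic energies in the gas phase; each reaction energy is taken between the separate, relaxed molecules of the two sides; the two levels differ in how the energy is computed, not in the structures: the geometries are those of B3LYP-D3(BJ)/def2-SVP. From B3LYP-D3(BJ)/def2-SVP to B3LYP-D3(BJ)/def2-TZVP this step's reaction energy goes from -1.3 kcal/mol to -3.2 kcal/mol, a shift of -1.9 kcal/mol. In this class, with 117 steps counted, the median shift is -1.9 kcal/mol and eight of ten fall between -2.1 kcal/mol and -1.6 kcal/mol; among those counted, this step lies inside that span. For a further step in this class, take 1.9 kcal/mol off its reaction energy at B3LYP-D3(BJ)/def2-SVP to estimate the one at B3LYP-D3(BJ)/def2-TZVP, usually to within 0.3 kcal/mol, as far as that span reaches from the median; the margin tells how well the one level can stand in for the other in this class, not how accurate either is. On this step -1.3 kcal/mol less 1.9 kcal/mol gives -3.2 kcal/mol, which is the value computed at B3LYP-D3(BJ)/def2-TZVP to the tenth.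

How often such an estimate holds was counted on some computed cases of the class; for further cases it may hold less often.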